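`C[C:6]([CH3:10])=[CH:5][C-:4](C)[N+:3]#[C:9]C(F)(F)F>>C[C:6](=[CH2:10])/[CH:5]=[C:4](C)\[N:3]=[CH:9]\C(F)(F)F`

`CC(C)[C:9]#[N+:3][C-:4](C)[CH:5]=[C:6](C)[CH3:10]>>CC(C)/[CH:9]=[N:3]/[C:4](C)=[CH:5]\[C:6](C)=[CH2:10]`

Each of the two reactions drawn here, read from left to right, is a [1,6] shift of hydrogen from a methyl group, cis to the dipole on the far carbon of the vinyl group, to the nitrile carbon of a C-vinyl nitrile ylide, giving a 2-azatriene.

The trifluoromethyl member and the isopropyl member share one chain of atoms: C9, N3, C4, C5, C6, C10. In each reactant, C9 is the nitrile carbon, joined to N3 by a drawn triple bond; N3 carries the formal plus charge and C4 the formal minus charge. C4 bears a methyl group and is joined to C5, which has one hydrogen and a double bond to C6. C6 bears two methyl groups, and one of them is C10, holding the hydrogen H10 that moves. In both reactions the H10-C10 bond breaks and the H10-C9 bond forms. C10-C6 rises to a double bond, C5-C4 rises to a double bond, and C6-C5 drops to a single bond. The drawn triple bond between nitrogen and the nitrile carbon becomes a double bond. The one group that is changed stands on C9, an atom that gains a bond: a trifluoromethyl group in the trifluoromethyl member, an isopropyl group in the isopropyl member. Each product is a neutral azatriene, with H10 and the changed group both on C9 and a methylene end at C10.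

A gap is called only where it is larger than 1.0 kcal/mol; no structure is optimised anew in the solvent model: the geometries are the gas-phase ones; both members' barriers are counted from the reactant at its lowest located minimum; the barriers are given in electronic energy, all of them at B3LYP-D3(BJ)/def2-SVP.

The barriers in the gas phase are 12.5 kcal/mol for the trifluoromethyl member and 10.8 kcal/mol for the isopropyl member; between the two lies a gap of 1.7 kcal/mol, the isopropyl member being the lower.

In a conductor-like polarizable continuum model of toluene the calculation gives 13.3 kcal/mol for the trifluoromethyl member and 11.4 kcal/mol for the isopropyl member, a gap of 1.9 kcal/mol with the isopropyl member as the lower.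

Set against the gas phase, the conductor-like model of toluene moves the trifluoromethyl member's barrier by +0.8 kcal/mol and the isopropyl member's by +0.6 kcal/mol; with its sign, as the isopropyl member's barrier less the trifluoromethyl member's, the gap reads -1.7 kcal/mol and then -1.9 kcal/mol: a move of 0.2 kcal/mol.

For the 123 pairs counted in this class, which 113 reactions make up, a gap moves by 0.1 kcal/mol in the median where a barrier moves by 0.6 kcal/mol (sizes alone), and by 0.3 kcal/mol or less in eight pairs of ten; 40 of the pairs have a gap that is called in the gas phase: in the conductor-like model of toluene the order is kept in 35 of these, turned round in none and too close to call in 5; this pair is among those counted.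

As for a further pair of this class, what the gap is in the gas phase serves as the estimate in the conductor-like model of toluene, and eight of ten stay within 0.3 kcal/mol of that; a barrier by itself moves by 0.6 kcal/mol in the median, at least twice as far as a gap (0.1 kcal/mol); these numbers are on the change of medium alone, not on how true the continuum model is.

This pair's own move of the gap, 0.2 kcal/mol, lies within the 0.3 kcal/mol that covers eight cases of ten; the pair's order holds: the isopropyl member has the lower barrier in the gas phase and in the conductor-like model of toluene.

How often such an estimate holds was counted on some computed cases of the class; for further cases it may hold less often.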